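How high is the barrier between these two reactants? We put the step on the board: `C#C[C@@H]([CH2:7])Cc1nc(CCCc2nc3NCCCc3cc2)no1.[CH2:6]=[CH:3]C(=O)OC>>[CH:3]([CH2:6][CH2:7][C@@H](Cc1nc(CCCc2ccc3c(n2)NCCC3)no1)C#C)C(=O)OC`. Let us read the left side slowly. In the substrate, C7 is a methylene carbon with an unpaired electron. It is bonded to a stereocentre that carries the ethynyl group and a methylene link to a five-membered ring with two nitrogens and one oxygen. A three-carbon chain runs from that ring to the fused bicyclic part of the molecule. In the methyl acrylate, C3 and C6 share the double bond: C6 is the terminal methylene carbon, and C3 carries the ester group. What happens here is an attack of a carbon radical on an alkene bearing an acceptor group.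

Now the right side. C7-C6 is a new bond, C6-C3 becomes a single bond, and the unpaired electron stands on C3, beside the ester group. One bond forms and, as drawn, none breaks. That gives us two questions. How close are C7 and C6 at the saddle? And how much has the double bond between C6 and C3 stretched there?

For the new bond we find C7-C6 at 2.34 Å at the saddle, against C7-C6 at 1.55 Å at the path's end. The alkene bond gives us three pictures: C6-C3 at 1.32 Å at the path's reactant end, C6-C3 at 1.35 Å at the saddle and C6-C3 at 1.48 Å at the end of the path.

Now back to the climb we asked about. OrbMol v2 (a neural network potential) yielded both energies and geometries. For our numbers, gas-phase electronic energy is meant, measured from the partners' complex. The computation returns a barrier of 4.9 kcal/mol. And where does the step come out? The whole step comes with a -29.1 kcal/mol reaction energy, between the two end minima. Only one starting conformer and arrangement of the partners was followed. The potential mimics ωB97M-V in def2-TZVPD.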